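The bonds to be made and broken stand in `C[C:8]1([CH3:5])C[C@@H:9]1[CH3:3]>>C[C:8](C[CH:9]=[CH2:3])=[CH2:5].[H][H]`: H3-H5 has to form, and C3-H3, C5-H5 and C9-C8 have to break. By its class are meant the steps of two public data sets, computed anew, that share its pattern of bonds formed, broken and changed in order between the same elements.

The reactant, `[CH3:3][C@H:9]1C[C:8]1(C)[CH3:5]`, is a cyclopropane that carries three methyl groups on its three-membered ring. C8 is a ring carbon bearing two of these methyl groups: one is the labelled C5, which carries H5, and the other has no label and stands outside the bond changes. C9 is the neighbouring ring carbon; it bears one hydrogen and the third methyl group, C3, which carries H3. The remaining ring atom is an unlabelled methylene carbon, bonded to both C8 and C9. The ring bond between the two substituted carbons, C9-C8, is the one that breaks; the two ring bonds to the methylene carbon stay in place. H5 and H3 stand on different methyl groups, one on each of the ring carbons joined by C9-C8. C5-H5 breaks, C3-H3 breaks, and H3-H5 forms, which gives dihydrogen, `[H][H]`. At the saddle point the reacting atoms form a ring of six atoms, running H5, H3, C3, C9, C8, C5 and back to H5. One reactant molecule gives two product molecules. The organic product, `[CH2:3]=[CH:9]C[C:8](=[CH2:5])C`, is an open-chain diene: C3-C9 rises to a double bond, C8-C5 rises to a double bond, and the former ring methylene now links C8 and C9. C9 bears one hydrogen and the methylene end C3; C8 bears the unlabelled methyl group and the methylene end C5.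

Electronic energies in the gas phase, barriers from the minimum at the reactant end of the path; both levels on geometries from B3LYP-D3(BJ)/def2-SVP. At M06-2X/def2-TZVP this step's barrier is 75.1 kcal/mol, at ωB97M-V/def2-TZVP 74.7 kcal/mol: a move by -0.4 kcal/mol. Of its class 35 steps are computed alike: for them that move has a median of +1.0 kcal/mol, and eight of ten lie between -0.7 kcal/mol and +2.0 kcal/mol: this step lies inside that span. The barrier at M06-2X/def2-TZVP with the class's median added came within 1.7 kcal/mol of the barrier at ωB97M-V/def2-TZVP in eight of ten or more of these steps: allow for as much on a next step of the class. On this step itself 75.1 kcal/mol with the median added gives 76.1 kcal/mol, 1.4 kcal/mol from the 74.7 kcal/mol at ωB97M-V/def2-TZVP: within that allowance; without the median added the miss is 0.4 kcal/mol; this step is one of the 35 steps counted.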